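`C[C@@H:5]1C(=O)[NH:4][CH:9]=[CH:2]1`

Look at the groups on the ring before anything else. C5 carries a methyl group and the hydrogen H5, and it is bonded to the carbonyl carbon and to C2. N4 carries the hydrogen H4, and it is bonded to that same carbonyl carbon and to C9. Between C2 and C9 you see a double bond. The molecule has one ring of five atoms. Here is the step as drawn: `C[C@@H:5]1C(=O)[NH:4][CH:9]=[CH:2]1>>C[C:5]1=[CH:2][CH:9]=[N:4]C1=O.[H][H]`.

What has to happen? Compare the two sides and you can say it yourself: H5-H4 forms, while C5-H5 and N4-H4 break. Inside the ring, C5-C2 rises to a double bond, C2-C9 drops to a single bond, and C9-N4 rises to a double bond. All of this belongs to one step with one saddle point.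

Two questions are open. How high is the barrier, and what is the reaction energy? Then a third: how far do those numbers differ from level to level?

The saddle point and the minima on both sides were optimised at B3LYP-D3(BJ)/def2-SVP in the gas phase, and every other level you meet today is a single point on those geometries. The level is B3LYP-D3(BJ)/def2-SVP in the gas phase and the energies are given in electronic energy, unless something else is named; a barrier is counted from the minimum at the reactant end of the path. So how high is it? The calculation gives a barrier of 84.7 kcal/mol in electronic energy above the minimum at the reactant end of the path at B3LYP-D3(BJ)/def2-SVP in the gas phase. For the two ends of the path you have a reaction energy in electronic energy between the minima at the two ends of the path at B3LYP-D3(BJ)/def2-SVP in the gas phase that comes to 46.1 kcal/mol.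

Now hold the geometries fixed and turn to the other levels. Start with the one that keeps the basis set of the optimisation. What do you find for the saddle point there? You find a barrier of 86.3 kcal/mol in electronic energy above the minimum at the reactant end of the path at B3LYP/def2-SVP//B3LYP-D3(BJ)/def2-SVP in the gas phase. The two ends are separated by a reaction energy in electronic energy between the minima at the two ends of the path at B3LYP/def2-SVP//B3LYP-D3(BJ)/def2-SVP in the gas phase that comes to 45.5 kcal/mol. Going from B3LYP-D3(BJ)/def2-SVP to B3LYP/def2-SVP//B3LYP-D3(BJ)/def2-SVP, in electronic energy in the gas phase, raises the barrier, counted from the minimum at the reactant end of the path, by 1.6 kcal/mol.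

Next, take a different functional and a different basis set in one go. On the same geometries you get a barrier of 88.4 kcal/mol in electronic energy above the minimum at the reactant end of the path at M06-2X/def2-TZVP//B3LYP-D3(BJ)/def2-SVP in the gas phase. The ends of the path come with a reaction energy in electronic energy between the minima at the two ends of the path at M06-2X/def2-TZVP//B3LYP-D3(BJ)/def2-SVP in the gas phase that comes to 44.9 kcal/mol. And the shift? Going from B3LYP-D3(BJ)/def2-SVP to M06-2X/def2-TZVP//B3LYP-D3(BJ)/def2-SVP, in electronic energy in the gas phase, raises the barrier, counted from the minimum at the reactant end of the path, by 3.7 kcal/mol.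

One level remains, with the same basis set as the one you just saw. Here the saddle point stands at a barrier of 86.6 kcal/mol in electronic energy above the minimum at the reactant end of the path at ωB97M-V/def2-TZVP//B3LYP-D3(BJ)/def2-SVP in the gas phase. For the ends you now have a reaction energy in electronic energy between the minima at the two ends of the path at ωB97M-V/def2-TZVP//B3LYP-D3(BJ)/def2-SVP in the gas phase that comes to 44.5 kcal/mol. What is the shift this time? Going from B3LYP-D3(BJ)/def2-SVP to ωB97M-V/def2-TZVP//B3LYP-D3(BJ)/def2-SVP, in electronic energy in the gas phase, raises the barrier, counted from the minimum at the reactant end of the path, by 1.9 kcal/mol.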